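`C[CH:8]=[N+:4]=[N-:2].C/[N:5]=[CH:1]/CC(F)(F)F`

A methyl group and a hydrogen sit on C8 of the diazo compound `C[CH:8]=[N+:4]=[N-:2]`, the carbon end of the chain C8, N4, N2, which is drawn with a formal positive charge on N4 and a formal negative charge on N2. In the imine `C/[N:5]=[CH:1]/CC(F)(F)F`, a methyl group sits on N5, and C1 bears a hydrogen and a methylene group that carries the trifluoromethyl group. The reaction as drawn is `C[CH:8]=[N+:4]=[N-:2].C/[N:5]=[CH:1]/CC(F)(F)F>>C[C@@H:8]1[N:4]=[N:2][N:5](C)[C@H:1]1CC(F)(F)F`. The step drawn here, read from left to right, is a 1,3-dipolar cycloaddition of a diazo compound to an imine. Two bonds form: C8-C1 joins the carbon end of the diazo compound to the imine carbon, and N2-N5 joins the terminal nitrogen of the chain to the imine nitrogen. C8-N4 drops to a single bond. C1-N5 drops to a single bond. The product holds a new ring of five atoms with N4-N2 drawn as its double bond and no formal charges. N5 now bears three single bonds, and C8 and C1 are drawn as neighbouring stereocentres. Counted from the separated molecules: electronic energies, gas phase, geometries from B3LYP-D3(BJ)/def2-SVP throughout. 18.1 kcal/mol at M06-2X/def2-TZVP, 16.5 kcal/mol at ωB97M-V/def2-TZVP: this step's barrier moves by -1.6 kcal/mol between the two. In its class, 67 steps computed alike, the same change comes to -1.8 kcal/mol in the median and to between -2.4 kcal/mol and -0.9 kcal/mol in eight of ten: this step lies inside that span. The barrier at M06-2X/def2-TZVP with the class's median added came within 0.9 kcal/mol of the barrier at ωB97M-V/def2-TZVP in eight of ten or more of these steps: allow for as much on a next step of the class. This step's own barriers, 18.1 kcal/mol at M06-2X/def2-TZVP and 16.5 kcal/mol at ωB97M-V/def2-TZVP, differ by 1.6 kcal/mol; once the median is added the distance is 0.2 kcal/mol (the sum: 16.3 kcal/mol): within the allowance. The 67 steps counted include this step.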